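The question is which bonds change in `[CH:2]#[N+:9][CH2-:5].Fc1ccccc1[C:4]#[CH:7]>>Fc1ccccc1[C:4]1=[CH:7][CH:2]=[N:9][CH2:5]1` and where the shift of its barrier stands among the steps of its class. As drawn, from left to right, this step is a 1,3-dipolar cycloaddition of a nitrile ylide to an alkyne. Two bonds have to be made, C2-C7 and C5-C4, and the drawing has none to break. The nitrile ylide is a chain of three heavy atoms: C2 carries one hydrogen and a triple bond to N9, N9 bears the formal positive charge, and C5 is a methylene end with the formal negative charge. The alkyne has its triple bond between C4 and C7. C7 is the terminal carbon with one hydrogen, and C4 carries the benzene ring, whose fluorine stands on the ring carbon next to the one bonded to C4. The new bond C2-C7 joins the two carbons that each bear one hydrogen, and the new bond C5-C4 joins the methylene end to the carbon bearing the aryl group. The product is a five-membered ring of C4, C7, C2, N9 and C5, with C7-C4 drawn as a double bond, another double bond between C2 and N9, and formal charges on neither N9 nor C5. Every barrier is taken from the separated molecules; all barriers rest on electronic energies from B3LYP-D3(BJ)/def2-SVP; nothing was optimised in a solvent model: the gas-phase geometries are kept, and the energy in such a model is computed on them as they are. From the gas phase to a conductor-like polarizable continuum model of acetonitrile this step's barrier goes from 4.7 kcal/mol to 7.0 kcal/mol; that makes a shift of +2.3 kcal/mol. In the class as counted, 305 steps, the shifts centre on a median of +1.8 kcal/mol, with eight of ten inside +1.1 kcal/mol to +2.6 kcal/mol; this step belongs to those counted and lies within that span. For a further step that belongs to this class, the barrier in the gas phase plus 1.8 kcal/mol serves as the estimate of the one in the conductor-like model of acetonitrile, plus or minus 0.8 kcal/mol, the farthest that the span runs from its median; the margin is on the shift alone, not on how true the continuum model is. With this step's own numbers the rule reads 4.7 kcal/mol plus 1.8 kcal/mol, or 6.5 kcal/mol, beside 7.0 kcal/mol computed in the conductor-like model of acetonitrile, a distance of 0.5 kcal/mol, inside the margin; had nothing been added, 2.3 kcal/mol would lie between the two.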